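`CO[C:9](=[CH2:2])[O:4][CH2:1]/[CH:7]=[CH:5]/c1cc(F)cc(F)c1`

I start with what hangs on the reacting atoms. C9 carries a methoxy group and O4, and a double bond joins it to the methylene end C2. O4 links C9 to C1, and C1 is a methylene attached to C7. C7 is double-bonded to C5, and C5 bears a phenyl ring with two fluorines. I write the step down: `CO[C:9](=[CH2:2])[O:4][CH2:1]/[CH:7]=[CH:5]/c1cc(F)cc(F)c1>>CO[C:9]([CH2:2][C@@H:5](c1cc(F)cc(F)c1)[CH:7]=[CH2:1])=[O:4]`. Reading the two sides, C2-C5 forms and O4-C1 breaks. C9-O4 rises to a double bond, and C1-C7 rises to a double bond. C2-C9 drops to a single bond, and C7-C5 drops to a single bond. The product is a methyl ester, and C5 now holds the aryl ring and a vinyl group. As drawn, from left to right, this step is a Claisen-type [3,3]-sigmatropic rearrangement of an allyl vinyl or allyl aryl ether, sulfide or amine. At the transition state the reacting atoms form a ring of six atoms, in a boat shape.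

How high should the climb be? The forecaster reasoned that the methoxy group on C9 would lower the barrier. It thought the aryl group on C5 would raise the barrier slightly, since forming C2-C5 would sacrifice conjugation with the ring. The forecaster judged that the two fluorines would not change this much. It expected the boat to lie somewhat above a chair, because of eclipsing along the forming and breaking bonds and a weaker alignment of the two pi systems. And how much energy should the step release? The forecaster expected the swap of a carbon-carbon double bond and a carbon-oxygen single bond for a carbon-oxygen double bond and a carbon-carbon single bond to be strongly exothermic. It thought the methoxy group would add stabilization to the ester carbonyl. It expected the lost conjugation of the alkene with the ring to offset part of that.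

Now I want a number. Energies are given in electronic energy at ωB97M-V/def2-TZVP//B3LYP-D3(BJ)/def2-SVP in the gas phase and a barrier is counted from the reactant at its lowest located minimum, unless something else is named. The climb comes out as a 26.4 kcal/mol barrier in electronic energy above the reactant at its lowest located minimum at ωB97M-V/def2-TZVP//B3LYP-D3(BJ)/def2-SVP in the gas phase. The blind forecast of 29.0 kcal/mol for the barrier in electronic energy above the reactant at its lowest located minimum at ωB97M-V/def2-TZVP//B3LYP-D3(BJ)/def2-SVP in the gas phase came out 2.6 kcal/mol too high.

Next I hold the structures still and change the method. Level after level on the same structures (the saddle point and the minima on both sides, from B3LYP-D3(BJ)/def2-SVP), the barrier in electronic energy above the reactant at its lowest located minimum in the gas phase reads 20.8 kcal/mol at B3LYP-D3(BJ)/def2-SVP, 28.2 kcal/mol at M06-2X/def2-TZVP, 23.0 kcal/mol at PBE0-D3(BJ)/def2-TZVP, 27.8 kcal/mol at ωB97X-D/def2-SVP and 26.4 kcal/mol at ωB97M-V/def2-TZVP. I take the shifts one method at a time. Set against B3LYP-D3(BJ)/def2-SVP, M06-2X/def2-TZVP//B3LYP-D3(BJ)/def2-SVP raises the barrier, counted from the reactant at its lowest located minimum, by 7.4 kcal/mol; both barriers are in electronic energy in the gas phase. The second shift belongs to a hybrid with dispersion added: set against B3LYP-D3(BJ)/def2-SVP, PBE0-D3(BJ)/def2-TZVP//B3LYP-D3(BJ)/def2-SVP raises the barrier, counted from the reactant at its lowest located minimum, by 2.2 kcal/mol; both barriers are in electronic energy in the gas phase. The third stays with the small basis: set against B3LYP-D3(BJ)/def2-SVP, ωB97X-D/def2-SVP//B3LYP-D3(BJ)/def2-SVP raises the barrier, counted from the reactant at its lowest located minimum, by 7.0 kcal/mol; both barriers are in electronic energy in the gas phase.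

Last, I swap the surroundings. At B3LYP-D3(BJ)/def2-SVP, in electronic energy, a conductor-like polarizable continuum model of acetonitrile in place of the gas phase moves the barrier, counted from the reactant at its lowest located minimum, by 0.5 kcal/mol: the two values count as about the same. The second setting comes next: at B3LYP-D3(BJ)/def2-SVP, in electronic energy, the SMD (solvation model based on density) continuum model of acetonitrile in place of the gas phase moves the barrier, counted from the reactant at its lowest located minimum, by 0.3 kcal/mol: the two values count as about the same. Then I move on to the third. At B3LYP-D3(BJ)/def2-SVP, in electronic energy, a conductor-like polarizable continuum model of toluene in place of the gas phase moves the barrier, counted from the reactant at its lowest located minimum, by 0.3 kcal/mol: the two values count as about the same. The fourth closes the set: at B3LYP-D3(BJ)/def2-SVP, in electronic energy, the SMD (solvation model based on density) continuum model of toluene in place of the gas phase moves the barrier, counted from the reactant at its lowest located minimum, by 0.4 kcal/mol: the two values count as about the same.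

Where does the step lead? The path ends with a -37.0 kcal/mol reaction energy in electronic energy between the minima at the two ends of the path at ωB97M-V/def2-TZVP//B3LYP-D3(BJ)/def2-SVP in the gas phase. The geometry's own method has a -35.4 kcal/mol reaction energy in electronic energy between the minima at the two ends of the path at B3LYP-D3(BJ)/def2-SVP in the gas phase. The step also has a -32.0 kcal/mol reaction energy in electronic energy between the reactant and the product, each at its lowest located minimum at ωB97M-V/def2-TZVP//B3LYP-D3(BJ)/def2-SVP in the gas phase. The blind forecast of -20.0 kcal/mol for the reaction energy in electronic energy between the reactant and the product, each at its lowest located minimum at ωB97M-V/def2-TZVP//B3LYP-D3(BJ)/def2-SVP in the gas phase came out 12.0 kcal/mol too high.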